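Question: which bonds have to be made and broken in `C=C/[CH:5]=[N+:1](\C)[CH2-:3].CO[CH:2]=[CH2:9]>>C=C[C@H:5]1[N:1](C)[CH2:3][C@H:2](OC)[CH2:9]1`, and how large is the barrier of this step?

As drawn, from left to right, this step is a 1,3-dipolar cycloaddition of an azomethine ylide to an alkene.

Two bonds have to be made, C5-C9 and C3-C2, and no bond breaks: C5-N1 drops to a single bond, and C9-C2 drops to a single bond. The ylide `C=C/[CH:5]=[N+:1](/[CH2-:3])C` reacts through the three-atom unit C5, N1 and C3. N1 carries the formal positive charge and a methyl group, and it is double-bonded to C5. C3 is a methylene end with the formal negative charge, joined to N1 by a single bond. C5 bears one hydrogen and a vinyl group, whose two carbons carry no label and stay outside the bond changes. The alkene `[CH2:9]=[CH:2]OC` is methyl vinyl ether. Its double bond joins C2, which bears one hydrogen and the methoxy group, to C9, a terminal methylene. The new bonds pair the ends of the two molecules: C9 bonds to the vinyl-bearing C5, and C2, with its methoxy group, bonds to the methylene end C3. At the saddle point the reacting atoms form a ring of five atoms, and the transition state is exo.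

The product `C=C[C@@H:5]1[CH2:9][C@@H:2](OC)[CH2:3][N:1]1C` is neutral and holds a new pyrrolidine ring of five atoms. In that ring C5 bears the vinyl group and one hydrogen, C2 bears the methoxy group and one hydrogen, and C3 and C9 are methylene carbons. N1 is a neutral amine nitrogen with its methyl group, and C5 and C2 are stereocentres as drawn.

The geometries come from B3LYP-D3(BJ)/def2-SVP; the barriers, electronic energies in the gas phase, count from the separated molecules. 5.0 kcal/mol at M06-2X/def2-TZVP, 4.2 kcal/mol at ωB97M-V/def2-TZVP: this step's barrier moves by -0.8 kcal/mol between the two. Of its class 61 steps are computed alike: for them that move has a median of -0.3 kcal/mol, and eight of ten lie between -0.7 kcal/mol and 0.0 kcal/mol: this step lies under the lower end of that span. A small median move, -0.3 kcal/mol: on a next step of this class computed alike allow for 0.4 kcal/mol around the barrier at M06-2X/def2-TZVP with the median added: so near the sum came to the barrier at ωB97M-V/def2-TZVP in eight of ten or more of these steps. For this step the sum is 4.7 kcal/mol and the barrier at ωB97M-V/def2-TZVP 4.2 kcal/mol: 0.5 kcal/mol apart, outside the allowance.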